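A: The forecaster saw the drawn structures, the bonds that change, the level, the medium and the question, and it saw no number from the calculation. The step as drawn is `CCO[C:4]1=[CH:5][CH:8]=[CH:6][C@@H:1]1[Si:2](C)(C)C>>CCO[C@@:4]1([Si:2](C)(C)C)[CH:5]=[CH:8][CH:6]=[CH:1]1`.

B: What can be read off that drawing?

A: As drawn, from left to right, this step is a [1,5]-sigmatropic shift of a silyl group around a cyclopentadiene ring.

B: Walk me round the ring, atom by atom.

A: The ring has five carbons, joined in the order C1, C4, C5, C8, C6 and back to C1. On the left of the arrow, C1 is the saturated ring carbon, with the trimethylsilyl group and one hydrogen on it. C4 is an alkene carbon with the ethoxy group on it, and the double bonds are C4-C5 and C8-C6.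

B: And on the right of the arrow?

A: C4 is the saturated carbon, holding both the ethoxy group and the silyl group, and the double bonds are C5-C8 and C1-C6. Si2-C1 breaks and Si2-C4 forms. C4-C5 drops to a single bond, and so does C8-C6. C5-C8 rises to a double bond, and so does C1-C6.

B: What did the forecaster build on that?

A: It reasoned that the ethoxy group would lose its conjugation with the diene once C4 became saturated. It expected the product side to be the less favourable one, with a quaternary centre at C4. It argued that the oxygen on C4 would make that carbon a less willing acceptor of silicon.

B: Where does that lead for the barrier?

A: The forecaster concluded that these effects should raise the barrier.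

B: And the geometry of the transition state?

A: It expected Si2-C1 to be stretched beyond a normal silicon-carbon bond. It expected Si2-C4 to be slightly longer still, with the transition state not yet committed to the quaternary centre. The forecaster judged that the transition state would be central.

B: Now the calculation. What kind of point did it locate between the two minima?

A: The optimised structure carries a single imaginary frequency of 284i cm-1. The path has a single stage.

B: Take the bond that breaks.

A: Here the calculation has Si2-C1 measuring 1.94 Å at the reactant end of the path and Si2-C1 measuring 2.22 Å at the transition state. The forecast of 2.22 Å for Si2-C1 is exactly the calculated value and counts as a hit.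

B: The bond that forms?

A: In the optimised structures this bond has Si2-C4 measuring 1.98 Å at the product end of the path and Si2-C4 measuring 2.24 Å at the transition state. The forecast of 2.38 Å for Si2-C4 is 0.14 Å longer than the calculated value and counts as a hit. Set side by side, Si2-C4 at the transition state, 2.24 Å, and Si2-C1, 2.22 Å, are about the same.

B: How high does that structure stand?

A: What follows is electronic energy at ωB97M-V/def2-TZVP on geometries from B3LYP-D3(BJ)/def2-SVP in the gas phase wherever nothing else is named, with each barrier counted from the reactant at its lowest located minimum.

B: Does the medium touch the barrier?

A: Going from the gas phase to the SMD (solvation model based on density) continuum model of acetonitrile at B3LYP-D3(BJ)/def2-SVP, in electronic energy, moves the barrier, counted from the reactant at its lowest located minimum, by 0.1 kcal/mol, which counts as about the same. Going from the gas phase to the SMD (solvation model based on density) continuum model of toluene at B3LYP-D3(BJ)/def2-SVP, in electronic energy, moves the barrier, counted from the reactant at its lowest located minimum, by 0.2 kcal/mol, which counts as about the same.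

B: And across the methods?

A: With the saddle point and the minima on both sides kept as optimised at B3LYP-D3(BJ)/def2-SVP, the barrier in electronic energy above the reactant at its lowest located minimum in the gas phase comes to 22.7 kcal/mol at B3LYP-D3(BJ)/def2-SVP, 20.4 kcal/mol at M06-2X/6-311+G(d,p), 20.9 kcal/mol at PBE0-D3(BJ)/def2-SVP, 23.2 kcal/mol at ωB97X-D/6-311+G(d,p) and 21.4 kcal/mol at ωB97M-V/def2-TZVP. The blind forecast of 17.0 kcal/mol for the barrier in electronic energy above the reactant at its lowest located minimum at ωB97M-V/def2-TZVP//B3LYP-D3(BJ)/def2-SVP in the gas phase lies 4.4 kcal/mol under the calculated value.

B: What of the two ends of the step?

A: For those the calculation has a reaction energy in electronic energy between the separate, relaxed molecules of the two sides at ωB97M-V/def2-TZVP//B3LYP-D3(BJ)/def2-SVP in the gas phase that comes to 11.5 kcal/mol.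

B: How far have the bonds come at the top of the path?

A: Charges are IAO charges and bond orders are Wiberg bond orders in the IAO basis, at B3LYP-D3(BJ)/def2-SVP. The two bonds to silicon show Si2-C4 with a bond order of 0.34 at the transition state and Si2-C1 with a bond order of 0.38. Within the ring, the calculation has C1-C6 with a bond order of 1.33 and C4-C5 with a bond order of 1.33. The two bonds at C8 show C5-C8 with a bond order of 1.41 and C8-C6 with a bond order of 1.46.

B: What about the charges on the atoms involved?

A: The migrating silicon goes from Si2 with a charge of 1.13 e at the reactant end of the path to Si2 with a charge of 1.15 e at the transition state. On the carbon it leaves, the calculation sets C1 with a charge of -0.39 e at the reactant end of the path beside C1 with a charge of -0.28 e at the transition state. On the carbon it reaches, the calculation sets C4 with a charge of 0.18 e at the reactant end of the path beside C4 with a charge of 0.10 e at the transition state.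

B: And the motion through the top?

A: Along the path Si2-C1 and Si2-C4 change together. Of the stretching of the two forming and breaking bonds in the imaginary mode, Si2-C4 makes up 46%. Of the stretching of the two forming and breaking bonds in the imaginary mode, Si2-C1 makes up 54%. The pair shows a synchronicity of 0.94 at the transition state.

B: Where on the path does the structure stand?

A: Si2-C4 stands at 47% of its change in bond order at the transition state, and Si2-C1 stands at 53% of its change in bond order. On average the two forming and breaking bonds stand at 50% of their change in bond order. The blind forecast that the transition state would be central holds: this is a central transition state.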